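Start with the drawings. The dipole `[CH2:3]=[N+:9]1CCC(=O)[N-:1]1` carries a methylene, C3, on the cationic nitrogen N9, and its anionic nitrogen N1 sits next to the ring carbonyl. One alkene partner is `[CH2:5]=[C:7](C)CO`, the other `[CH2:5]=[C:7](C)OC`. Each has a terminal methylene, C5, and a methyl group on C7. The reaction for the first partner is `O=C1CC[N+:9](=[CH2:3])[N-:1]1.C[C:7](CO)=[CH2:5]>>C[C@@:7]1(CO)[CH2:3][N:9]2CCC(=O)[N:1]2[CH2:5]1`, and for the second it is `O=C1CC[N+:9](=[CH2:3])[N-:1]1.CO[C:7](C)=[CH2:5]>>CO[C@@:7]1(C)[CH2:3][N:9]2CCC(=O)[N:1]2[CH2:5]1`. Two bonds form in each, C3-C7 and N1-C5, and a ring closes through C3, C7, C5, N1 and N9. Both members go through the exo transition state. Endo and exo go by the alkene's methyl group here, and not by the group that is varied.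

The one change sits directly on C7, an atom that gains a bond. In the hydroxymethyl member, C7 carries a carbon that bears the hydroxyl oxygen. In the methoxy member, the oxygen is bonded to C7 itself.

From these structures the forecaster reasoned that the methoxy oxygen would push electron density onto C5. The forecaster reasoned that C5 would then seek the electrophilic C3 and that the drawn pairing would work against the methoxy group. The forecaster argued that negative charge building on C7 would sit badly beside a strong oxygen donor. The forecaster judged that the weak hydroxymethyl donor would tolerate this pairing. The forecaster expected the hydroxymethyl member to have the lower barrier, and it guessed a size for the gap.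

Here the level is ωB97M-V/def2-TZVP//B3LYP-D3(BJ)/def2-SVP in the gas phase, energies are told in electronic energy and a barrier is measured from the separated molecules, save where something else is named. On the order of the two barriers, the blind forecast that the hydroxymethyl member would have the lower barrier holds: the barrier in electronic energy above the separated molecules at ωB97M-V/def2-TZVP//B3LYP-D3(BJ)/def2-SVP in the gas phase for the methoxy member, 18.3 kcal/mol, is higher than that for the hydroxymethyl member, 12.5 kcal/mol. The blind forecast of 2.0 kcal/mol for the gap by which the hydroxymethyl member would lie below the other, both barriers taken in electronic energy above the separated molecules at ωB97M-V/def2-TZVP//B3LYP-D3(BJ)/def2-SVP in the gas phase, came out 3.8 kcal/mol too small. In the calculation, the barrier in electronic energy above the separated molecules at ωB97M-V/def2-TZVP//B3LYP-D3(BJ)/def2-SVP in the gas phase of the hydroxymethyl member lies 5.8 kcal/mol below that of the methoxy member.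

What do the two transition states look like, atom by atom? Bond orders are Wiberg bond orders in the IAO basis and charges are IAO charges, at B3LYP-D3(BJ)/def2-SVP. Start at C7, the atom that bears the change: the charge on C7 at the transition state of the methoxy member, 0.16 e, is more positive than that at the transition state of the hydroxymethyl member, -0.04 e. Next door stands C5, the methylene end of the alkene, where the charge on C5 at the transition state of the hydroxymethyl member, -0.24 e, is more positive than that at the transition state of the methoxy member, -0.28 e. Turning to the dipole end and the two forming bonds, the two members are about the same in the mean share of their change in bond order that the two forming bonds have made, the charge on C3, the charge on N1 and the synchronicity, all at the transition state. As for the place of the saddle point along the path, the transition state is early in both members.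

Where does the step end? At the closed ring, the reaction energy in electronic energy between the separate, relaxed molecules of the two sides at ωB97M-V/def2-TZVP//B3LYP-D3(BJ)/def2-SVP in the gas phase for the hydroxymethyl member, -48.5 kcal/mol, is lower than that for the methoxy member, -39.8 kcal/mol. The geometries carry energies of their own, and there the barrier in electronic energy above the separated molecules at B3LYP-D3(BJ)/def2-SVP in the gas phase for the methoxy member, 13.4 kcal/mol, is higher than that for the hydroxymethyl member, 6.3 kcal/mol.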